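The question is which bonds change in the step `C1=CC(C=CN1[CH:6]C(=O)O)C(=O)N/N=C/c1ccc(cc1)N(C)C.[CH2:2]=[CH:1]C(OC)=O>>[C@@H:6](N1C=CC(C(=O)N/N=C/c2ccc(cc2)N(C)C)C=C1)(C(O)=O)[CH2:2][CH:1]C(OC)=O`, how long they are at the saddle point, and how high the barrier is.

C6-C2 forms, and C2-C1 turns into a single bond; the drawn structures show no bond that breaks. What happens here is an addition of a carbon radical to an alkene that carries an acceptor group. Which groups sit on the reacting atoms? C6 is the radical carbon of the substrate, and it carries the carboxylic acid group and the ring nitrogen. That nitrogen belongs to a six-membered ring with two carbon-carbon double bonds. In the methyl acrylate, C1 bears the ester group and C2 is the methylene end of the alkene. C6 bonds to that methylene end, so the radical centre of the product is C1, next to the ester group.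

How long is the alkene bond in the reactants? The optimised structure shows a C2-C1 distance of 1.32 Å at the reactant end of the path. How long are the two bonds at the saddle point? The calculation yields C6-C2 of length 2.08 Å at the saddle point and a C2-C1 distance of 1.38 Å in the transition structure. And in the product? The computed structure has C6-C2 at 1.55 Å in the path's last minimum and a C2-C1 distance of 1.49 Å at the product end.

How large is the barrier? On energies, numbers mean gas-phase electronic energy, measured from the complex of both partners. A neural network potential named OrbMol v2 provided both geometries and energies. For this addition, the climb comes out as a barrier that comes to 13.7 kcal/mol. And the balance of the step? The addition has a reaction energy of -4.9 kcal/mol from start to end of the path. The barrier counts from a single conformer and arrangement of the partners, and a lower one may exist. The potential aims to copy ωB97M-V in def2-TZVPD.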